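`[CH2:4]=[CH:7][CH:5]=[CH2:2].FC[CH:8]=[O:1]>>FC[C@@H:8]1[CH2:4][CH:7]=[CH:5][CH2:2][O:1]1`

`c1coc(/[CH:2]=[CH:5]/[CH:7]=[CH2:4])c1.FC[CH:8]=[O:1]>>FC[C@@H:8]1[CH2:4][CH:7]=[CH:5][C@H:2](c2ccco2)[O:1]1`

Taken from left to right as drawn, each of the two reactions is a hetero-Diels-Alder reaction of a diene with a heterodienophile.

Single change between the two: the hydrogen member carries a hydrogen on C2, the 2-furyl member a 2-furyl group on that carbon. Left-hand side, both members: two molecules. One is the diene, a chain of four carbons in the order C4, C7, C5, C2, with double bonds C4-C7 and C5-C2. The other is an aldehyde, with C8 doubly bonded to O1 and a fluoromethyl group on C8. Right-hand side, both members: one molecule, a ring of six atoms, O1, C2, C5, C7, C4, C8. New on the right-hand side: C4-C8 forms and C2-O1 forms, and the ring closes through these two bonds. C4-C7 drops to a single bond. C5-C2 drops to a single bond. C8-O1 drops to a single bond. C7-C5 rises to a double bond. Now the group. On the left-hand side of the 2-furyl member it sits on C2, an end carbon of the diene, so directly on an atom whose bonds change. On the right-hand side it sits on C2 again, now a ring carbon bonded to O1.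

The structures of reactants and products were optimised once, at B3LYP-D3(BJ)/def2-SVP, and both levels use them; two reaction energies within 1.0 kcal/mol of each other are too close to call; otherwise the more negative one is named as the lower; what is compared throughout is the electronic reaction energy in the gas phase; either member's reaction energy is a difference between the separate, relaxed molecules of the two sides: right-hand side less left-hand side.

The hydrogen member's reaction energy at B3LYP-D3(BJ)/def2-SVP amounts to -30.0 kcal/mol, the 2-furyl member's to -21.5 kcal/mol; the difference comes to 8.5 kcal/mol, and the lower value belongs to the hydrogen member.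

At ωB97M-V/def2-TZVP the hydrogen member shows a reaction energy of -29.8 kcal/mol, the 2-furyl member one of -24.9 kcal/mol; the hydrogen member's reaction energy is the lower of the two, by 4.9 kcal/mol.

The 2-furyl member's reaction energy less the hydrogen member's equals the energy of an exchange on paper, in which the 2-furyl member's reaction runs forwards and the hydrogen member's backwards.

On going from B3LYP-D3(BJ)/def2-SVP to ωB97M-V/def2-TZVP the reaction energy of the hydrogen member shifts by +0.2 kcal/mol, the one of the 2-furyl member by -3.4 kcal/mol; the difference reads +8.5 kcal/mol at B3LYP-D3(BJ)/def2-SVP and +4.9 kcal/mol at ωB97M-V/def2-TZVP and so changes by 3.6 kcal/mol.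

In this class, where 1,499 pairs of 1,358 reactions are counted, a reaction energy shifts by 1.3 kcal/mol in the median, a difference by 0.5 kcal/mol (sizes only); eight in ten differences change by 1.3 kcal/mol at most; a lower member is named at B3LYP-D3(BJ)/def2-SVP in 1,075 pairs; at ωB97M-V/def2-TZVP that member stays lower in 960, gives way in 2, and the call is too close in 113; this pair is one of the pairs counted for the class.

In the case of one more pair from this class, take the difference at ωB97M-V/def2-TZVP to be its value at B3LYP-D3(BJ)/def2-SVP: within 1.3 kcal/mol of that value eight times out of ten; in 960 of the 1,075 ranked pairs the lower member stays the same; single reaction energies are shifted at least twice as much, 1.3 kcal/mol against 0.5 kcal/mol in the median; whether either level is right in itself, these counts do not say.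

Carried over unchanged, this pair's difference would be off by 3.6 kcal/mol, outside the 1.3 kcal/mol allowed; at B3LYP-D3(BJ)/def2-SVP as at ωB97M-V/def2-TZVP, the lower reaction energy belongs to the hydrogen member.

How often such an estimate holds was counted on some computed cases of the class; for further cases it may hold less often.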